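`C/[C:1](O)=[C:6](/O)[C:4](=[O:8])[NH2:7]`

Question: how high is the barrier for the shift of the amino group from C4 to C1 in `C/[C:1](O)=[C:6](/O)[C:4]([NH2:7])=[O:8]`, and how much does the number move when the level of theory changes?

Answer. The bonds change in a ring of four atoms at the saddle point: C1, C6, C4 and N7. In the reactant, written with labels as `C/[C:1](O)=[C:6](/O)[C:4](=[O:8])[NH2:7]`, N7 is the nitrogen of the amide group and is bonded to the carbonyl carbon C4. C4 is bonded to C6, and C6 is joined to C1 by a double bond; C1 carries a methyl group and a hydroxyl group, C6 a hydroxyl group. In the product, `C[C@@:1](O)([C:6](O)=[C:4]=[O:8])[NH2:7]`, N7 stands on C1. The C1-N7 bond forms and the C4-N7 bond breaks. C6-C1 drops to a single bond, and C6-C4 rises to a double bond. C4 keeps its double bond to O8 in both drawings, so it ends between two double bonds, and C1 ends with four single bonds, to the methyl group, the hydroxyl group, N7 and C6.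

The saddle point and the minima on both sides of it were optimised at B3LYP-D3(BJ)/def2-SVP in the gas phase; every other level enters as a single point on those geometries. A convention is needed for the energies: barriers are counted from the minimum at the reactant end of the path; unless something else is named they are given in electronic energy, in the gas phase, at B3LYP-D3(BJ)/def2-SVP.

How high is the climb at the geometry's own level? The calculation gives a barrier of 55.1 kcal/mol in electronic energy above the minimum at the reactant end of the path at B3LYP-D3(BJ)/def2-SVP in the gas phase. And where does the product minimum lie? The calculation gives a reaction energy of 30.2 kcal/mol in electronic energy between the minima at the two ends of the path at B3LYP-D3(BJ)/def2-SVP in the gas phase.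

What is left when the dispersion term is taken away? The calculation then gives a barrier of 55.2 kcal/mol in electronic energy above the minimum at the reactant end of the path at B3LYP/def2-SVP//B3LYP-D3(BJ)/def2-SVP in the gas phase. As for the size of that term, at B3LYP-D3(BJ)/def2-SVP, in electronic energy, the D3(BJ) dispersion term moves the barrier, counted from the minimum at the reactant end of the path, by 0.2 kcal/mol, which counts as about the same. For the product side, the calculation gives a reaction energy of 30.6 kcal/mol in electronic energy between the minima at the two ends of the path at B3LYP/def2-SVP//B3LYP-D3(BJ)/def2-SVP in the gas phase.

What does the next level in the series give? The calculation gives a barrier of 56.4 kcal/mol in electronic energy above the minimum at the reactant end of the path at M06-2X/def2-TZVP//B3LYP-D3(BJ)/def2-SVP in the gas phase. Against the geometry's own level, going from B3LYP-D3(BJ)/def2-SVP to M06-2X/def2-TZVP//B3LYP-D3(BJ)/def2-SVP, in electronic energy in the gas phase, raises the barrier, counted from the minimum at the reactant end of the path, by 1.4 kcal/mol. For the product side, it gives a reaction energy of 27.5 kcal/mol in electronic energy between the minima at the two ends of the path at M06-2X/def2-TZVP//B3LYP-D3(BJ)/def2-SVP in the gas phase.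

One level remains. Here the calculation gives a barrier of 54.7 kcal/mol in electronic energy above the minimum at the reactant end of the path at ωB97M-V/def2-TZVP//B3LYP-D3(BJ)/def2-SVP in the gas phase, and for the product side a reaction energy of 27.1 kcal/mol in electronic energy between the minima at the two ends of the path at ωB97M-V/def2-TZVP//B3LYP-D3(BJ)/def2-SVP in the gas phase. Against the geometry's own level, going from B3LYP-D3(BJ)/def2-SVP to ωB97M-V/def2-TZVP//B3LYP-D3(BJ)/def2-SVP, in electronic energy in the gas phase, moves the barrier, counted from the minimum at the reactant end of the path, by 0.4 kcal/mol, which counts as about the same.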